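Let us put the step on the board and start with what sits on each reacting atom: `C/[N+:6]([O-:7])=[CH:5]/c1ccc(F)cc1.C[C:8]#[C:2]Br>>C[N:6]1[O:7][C:8](C)=[C:2](Br)[C@H:5]1c1ccc(F)cc1`. On the left, C5 carries one hydrogen and the fluorophenyl ring, and it is doubly bonded to N6. N6 carries the methyl group and O7, with the formal positive charge on N6 and the formal negative charge on O7. In the partner, `C[C:8]#[C:2]Br`, C2 carries the bromine and C8 carries a methyl group, and a triple bond joins the two carbons.

As drawn, from left to right, this step is a 1,3-dipolar cycloaddition of a nitrone to an alkyne.

Reading across to the right, C5-C2 forms and O7-C8 forms, so C5, N6, O7, C8 and C2 close a five-membered ring in the product. C5-N6 drops to a single bond, and C2-C8 stands in that ring as a double bond between the carbon with the bromine and the carbon with the methyl group.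

The calculation located the saddle point and the minima on both sides at B3LYP-D3(BJ)/def2-SVP, and every other level here is a single point on those structures. At the saddle point, the reacting atoms form a ring of five atoms. We have some questions for the board. How high is the barrier at the level of the geometry itself? What barrier does each of the other levels give? And what reaction energy belongs to each level?

Unless something else is named, an energy here is an electronic energy at B3LYP-D3(BJ)/def2-SVP in the gas phase and a barrier is counted from the separated molecules. We begin with the level of the geometry, where the calculation finds a barrier of 9.6 kcal/mol in electronic energy above the separated molecules at B3LYP-D3(BJ)/def2-SVP in the gas phase. Taking the other levels one functional after the other, we write down a barrier of 16.8 kcal/mol in electronic energy above the separated molecules at M06-2X/def2-TZVP//B3LYP-D3(BJ)/def2-SVP in the gas phase. Next on the board is a barrier of 17.5 kcal/mol in electronic energy above the separated molecules at ωB97X-D/def2-TZVP//B3LYP-D3(BJ)/def2-SVP in the gas phase.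

Now we turn to the other end of the path, the product against the two reactants. The level of the geometry has a reaction energy that comes to -49.2 kcal/mol in electronic energy between the separate, relaxed molecules of the two sides at B3LYP-D3(BJ)/def2-SVP in the gas phase. The first single point gives a reaction energy that comes to -47.8 kcal/mol in electronic energy between the separate, relaxed molecules of the two sides at M06-2X/def2-TZVP//B3LYP-D3(BJ)/def2-SVP in the gas phase. The second one gives a reaction energy that comes to -48.7 kcal/mol in electronic energy between the separate, relaxed molecules of the two sides at ωB97X-D/def2-TZVP//B3LYP-D3(BJ)/def2-SVP in the gas phase.

Now the shifts in the barrier against the level of the geometry, in the same order. In electronic energy in the gas phase, the change from B3LYP-D3(BJ)/def2-SVP to M06-2X/def2-TZVP//B3LYP-D3(BJ)/def2-SVP raises the barrier, counted from the separated molecules, by 7.2 kcal/mol. For the remaining level, in electronic energy in the gas phase, the change from B3LYP-D3(BJ)/def2-SVP to ωB97X-D/def2-TZVP//B3LYP-D3(BJ)/def2-SVP raises the barrier, counted from the separated molecules, by 7.9 kcal/mol.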